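Which bonds does the step `c1cc(-[c:2]2nc[cH:3][n:5][n:7]2)ccn1.c1coc([C:8]#[CH:4])n1>>c1cc(-[c:2]2nc[cH:3][c:8](-c3ncco3)[cH:4]2)ccn1.[N:5]#[N:7]` make and break, and what stands on each of its two sides? The bonds to make are C2-C4 and C3-C8, and the bonds to break are C2-N7 and N5-C3. The step drawn here, read from left to right, is a Diels-Alder reaction of a triazine or pyridazine with an alkyne in which dinitrogen leaves in the same kinetic step. From the saddle point the path followed at this level leads down to the aromatic ring and dinitrogen and passes the bicyclic adduct's geometry without stopping at a minimum. On the left stands `c1cc(-[c:2]2nc[cH:3][n:5][n:7]2)ccn1`, a triazine: a six-membered ring of three nitrogens and three carbons. Going round it from C2, the ring atoms are an unlabelled nitrogen, an unlabelled carbon bearing hydrogen, C3, N5 and N7, and N7 is bonded back to C2. C2 carries a pyridine ring, attached through the ring carbon opposite that ring's nitrogen. C3 carries a hydrogen. Its partner `[CH:4]#[C:8]c1ncco1` is a terminal alkyne: C4 carries a hydrogen, and C8 carries an oxazole ring, attached through the carbon between that ring's oxygen and nitrogen. On the right stand `c1cc(-[c:2]2[cH:4][c:8](-c3ncco3)[cH:3]cn2)ccn1` and `[N:5]#[N:7]`. The first of these is a pyridine whose six-membered ring holds C2, C4, C8, C3, the unlabelled carbon and the unlabelled nitrogen. In this ring C4 lies between C2 and C8, and C8 lies between C4 and C3. The second is dinitrogen, made up of N5 and N7, and N7-N5 is drawn there as a triple bond. C4-C8, the triple bond of the alkyne, is drawn as a ring bond of the pyridine. One set of geometries, optimised at B3LYP-D3(BJ)/def2-SVP, serves both levels; the energies are electronic, in the gas phase; by reaction energy is meant the difference between the separate, relaxed molecules of the two sides. For this step the calculation gives a reaction energy of -104.6 kcal/mol at M06-2X/def2-TZVP and of -105.6 kcal/mol at ωB97M-V/def2-TZVP; that is a shift of -1.0 kcal/mol. For this class (156 counted steps), the median shift is -1.3 kcal/mol and eight of ten fall between -2.0 kcal/mol and -0.8 kcal/mol; this step, one of those counted, lies inside that span. On a further step of the class, the class's rule gives its reaction energy at ωB97M-V/def2-TZVP as the one at M06-2X/def2-TZVP less 1.3 kcal/mol, with a margin of 0.7 kcal/mol, that span's farthest reach from its median; it is the shift's spread that the margin measures: how near either level comes to the true value is another matter. Applied to this step, the rule turns -104.6 kcal/mol into -105.9 kcal/mol (less 1.3 kcal/mol); at ωB97M-V/def2-TZVP the calculation gives -105.6 kcal/mol, a gap of 0.3 kcal/mol, inside the margin.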